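At first sight of `c1c(ccc(c1)O)[C@H]1Oc2c([C@@H]1CO)cc(cc2OC)/[C:1](=[CH:7]/CO)[O:4][CH2:8][CH:5]=[CH2:3]>>c1cc(ccc1[C@H]1Oc2c(cc([C:1]([C@H:7](CO)[CH2:3][CH:5]=[CH2:8])=[O:4])cc2[C@@H]1CO)OC)O` the forecaster thought of an allyl enol ether reorganising itself. It reasoned that a new carbonyl group should drive the step, and it expected that driving force to lower the barrier only in part. The step is a Claisen shift of an allyl enol ether.

In the reactant, O4 sits between C1 and C8. C1 carries the aromatic ring, and its double bond runs to C7, which bears the hydroxymethyl group. The allyl chain runs from C8 through C5 to C3, with the double bond between C5 and C3. Between reactant and product, C3-C7 forms and C8-O4 breaks. C1-C7 turns into a single bond and O4-C1 turns into a double bond. C3-C5 becomes single and C5-C8 turns into a double bond. In the product, C7 carries C3 and the hydroxymethyl group.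

The forecaster pictured the aryl group on C1 as a help to a polarised transition state. It reasoned that C1 and O4 should develop carbonyl character there, with some positive charge on the allyl fragment. The methoxy and ring oxygen donors should help modestly, and the forecaster expected twisting in the enol ether to limit full conjugation. The hydroxymethyl group on C7 would add some cost at the forming bond, and it should also make the enol carbon slightly more substituted. The forecaster judged that these effects should put the barrier somewhat under that of the parent system. The forecaster expected C8-O4 to stretch somewhat beyond the parent because the aryl group should favour a looser, more dissociative structure. The forecaster expected C3-C7 to remain long, and it reasoned that the substituted C7 should discourage close approach.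

Behind structures and energies stands a neural network potential named OrbMol v2. Energies are gas-phase electronic energy, measured from the minimum at the start of the path, if nothing else is said. A chemist asks first how high the step is. It comes in at a barrier of 26.6 kcal/mol. The blind forecast of 26.0 kcal/mol for the barrier came out 0.6 kcal/mol too low. For the energy balance of the step there is a reaction energy of -24.7 kcal/mol, from start to end of the path. The path started from a single starting conformer.

How far have the bonds changed at the saddle point? Wiberg bond orders were computed with GFN2-xTB. Around the enol part the computation returns a bond order of 1.31 for O4-C1 at the transition state and a bond order of 1.43 for C1-C7. In the allyl part the structure shows a bond order of 1.36 for C5-C8 and a bond order of 1.55 for C3-C5.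

The carbon-oxygen bond of the ether has a C8-O4 distance of 1.44 Å in the path's first minimum. For that bond the calculation also has a bond order of 0.47 for C8-O4 in the transition structure and a C8-O4 distance of 1.89 Å at the saddle point. The guess of 2.00 Å for C8-O4 turned out 0.11 Å too long. The new carbon-carbon bond has a C3-C7 length of 1.55 Å at the product end of the path. Its counterpart figures are a bond order of 0.32 for C3-C7 at the saddle and a C3-C7 distance of 2.24 Å at the saddle point. The forecast of 2.30 Å for C3-C7 was 0.06 Å too long. The potential imitates ωB97M-V/def2-TZVPD. A fit to DFT on related steps lowered the energy of the saddle point by three tenths of a kcal/mol.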